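Faced with `CNc1c(Br)[c:5](nc(N2CCN(CC2)C)n1)[Cl:2].[n-:4]1cccc1>>c1(NC)nc(N2CCN(C)CC2)n[c:5](c1Br)-[n:4]1cccc1.[Cl-:2]`, the forecaster reasoned that the pyrimidine ring would be a poor electrophile for a heteroaromatic chloride. The drawing shows an attack by an anionic nucleophile at a halogen-bearing aromatic carbon. In the substrate, C5 bears the chlorine and is bonded to a ring nitrogen and to the ring carbon that bears the bromine; the methylamino group and the methylpiperazinyl group are attached to two further ring carbons. Two bonds change: C5-N4 forms and C5-Cl2 breaks.

The forecaster thought that the methylamino and piperazinyl groups would push electron density into the ring. It judged that the adjacent ring nitrogen would activate C5, and that the bromine would do so more weakly by inductive withdrawal. The pyrrolide, a delocalised anion, was thought to gain little from attacking. The forecaster reasoned that an anion meeting a good leaving group in the gas phase would react through one transition state of Meisenheimer-like geometry. It expected C5 to be partly pyramidalised there, with both bonds partial. It reasoned that a ring so rich in electrons could not hold much negative charge. It expected C5-Cl2 to be stretched well past its length in the substrate, and it expected C5-N4 to be substantially formed. The forecaster thought that before attack the pyrrolide would be strongly bound to the methylamino hydrogen and to the ring. It reasoned that the anion would have to give up that contact to reach C5, and that this loss would raise the barrier. A deactivated ring should raise it further.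

Both geometries and energies were produced by OrbMol v2, a neural network potential. Counting starts at the complex of the two partners, in gas-phase free energy (low modes treated after Grimme, at 298 K and 1 atm). How high is the step? The calculation assigns it a barrier of 12.2 kcal/mol. The blind forecast of 21.0 kcal/mol for the barrier proved 8.8 kcal/mol too high. The step comes with a -37.3 kcal/mol reaction energy, from start to end of the path, where the products lie together as one complex. The barrier starts from one arrangement and conformer of the partners, and a lower one may exist.

Now the geometry. Bond orders (Wiberg) and charges stem from GFN2-xTB. For the leaving chlorine, the optimised structures give C5-Cl2 at 1.74 Å at the path's reactant end and a C5-Cl2 distance of 1.77 Å in the transition state. The guess of 2.20 Å for C5-Cl2 turned out 0.43 Å too long. The same bond carries a bond order of 0.92 for C5-Cl2. On the side of the incoming nitrogen, the new bond carries a bond order of 0.36 for C5-N4. The product has C5-N4 of length 1.42 Å at the end of the path, and the saddle point has C5-N4 of length 2.04 Å at the transition state. The forecast of 1.90 Å for C5-N4 turned out 0.14 Å too short. The potential aims to copy ωB97M-V with def2-TZVPD. The energy of the saddle point was lowered by three tenths of a kcal/mol, to agree with DFT on related steps.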